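Student: In `[CH:9]#[N+:4][NH-:1].CCOC(=O)C[C:2]#[CH:7]>>CCOC(=O)C[c:2]1[cH:9][n:4][nH:1][cH:7]1`, which bonds change, and what barrier does the calculation give?

Tutor: Read the groups off the drawing: C9 and N1 each bear one hydrogen, and they are the two ends of the chain C9, N4, N1. As drawn, from left to right, this step is a 1,3-dipolar cycloaddition of a nitrile imine to an alkyne. In that chain C9 is triple-bonded to N4, which carries the formal positive charge, and N1 carries the formal negative charge. In the alkyne, C7 is the terminal carbon with its one hydrogen, and C2 carries a methylene group that links it to the carbonyl carbon of an ethyl ester. Two bonds form. C9-C2 forms between the carbon end of the chain and the substituted alkyne carbon, and N1-C7 forms between the nitrogen end and the terminal alkyne carbon. The product has a five-membered ring of C2, C9, N4, N1 and C7, with its two nitrogens adjacent. C9-N4 and C2-C7, each drawn as a triple bond on the left, are drawn as ring bonds on the right. The product carries no formal charges on N4 and N1.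

Every barrier here is an electronic energy at B3LYP-D3(BJ)/def2-SVP; the geometries are those optimised in the gas phase, and a solvent model enters by single-point energies on them; as its zero a barrier has the separated molecules. For this step the calculation gives a barrier of 5.2 kcal/mol in the gas phase and of 9.0 kcal/mol in a conductor-like polarizable continuum model of acetonitrile: the change of medium shifts the barrier by +3.8 kcal/mol. Looking at all 341 counted steps of this class, the median shift of the barrier is +2.1 kcal/mol; eight of ten lie between +1.3 kcal/mol and +3.1 kcal/mol; this step, itself counted, lies above that span. If a further step of this class is in question, the estimate of the barrier in the conductor-like model of acetonitrile is the value in the gas phase plus 2.1 kcal/mol; the margin on that is 1.0 kcal/mol, the farthest that the span runs from its median; no error of a continuum model is in that margin, only the spread of the shift. With this step's own numbers the rule reads 5.2 kcal/mol plus 2.1 kcal/mol, or 7.3 kcal/mol; the barrier computed in the conductor-like model of acetonitrile is 9.0 kcal/mol; the two lie 1.7 kcal/mol apart, outside the margin; without the 2.1 kcal/mol of the rule the gap is 3.8 kcal/mol.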